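Question: for the fragmentation `[H]/[N:2]=[C:4](\C)C[CH2:1][C:7](C)(C)[NH2:3]>>C[C:7](C)=[NH:3].C[C:4]1([NH2:2])C[CH2:1]1`, follow the changing bonds along the computed path, and say where the transition state lies and how high the barrier is.

The reacting atoms form a ring of six: C1, C4, N2, H3, N3 and C7. In the reactant `[H]/[N:2]=[C:4](\C)C[CH2:1][C:7](C)(C)[NH2:3]`, the methylene carbon C1 is bonded to the quaternary carbon C7, and C7 carries two methyl groups and the amino nitrogen N3. N3 holds the hydrogen H3. At the other end of the chain stands the imine carbon C4, doubly bonded to N2 and separated from C1 by one further methylene group.

The products fix what has to happen. C7-C1 breaks and N3-H3 breaks. N2-H3 forms and C1-C4 forms. C7-N3 rises to a double bond, which gives the imine `CC(C)=N`. C4-N2 drops to a single bond. C1, C4 and the methylene group between them make up a three-membered ring, so the second product is the cyclopropane `C[C:4]1([NH2:2])C[CH2:1]1`, with a methyl group and an amino group on C4.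

Three things are open. Does the hydrogen cross from N3 to N2 in one motion with the changes at carbon? Does the ring closure at C1 keep pace with the loss of the bond to C7? Where on the path is the top, and how high is it?

Two conventions are needed for the walk along the path. For the bonds, by bond order is meant the Wiberg bond order in the IAO basis. For the energies, unless something else is named, an energy here is an electronic energy at B3LYP-D3(BJ)/def2-SVP in the gas phase, and a barrier is counted from the minimum at the reactant end of the path.

Start at the reactant end and look at where H3 stands between the two nitrogen atoms and how C1 is held by C7: at 1% of the stretch of the path in which the bonds change the electronic energy at B3LYP-D3(BJ)/def2-SVP in the gas phase is 9.0 kcal/mol above the minimum at the reactant end of the path, with C1-C4 at 2.46 Å (bond order 0.01), N2-H3 at 1.85 Å (0.09), C7-C1 at 1.67 Å (0.92), N3-H3 at 1.03 Å (0.83).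

Next, look for the top of the path. In the calculation, the transition state comes at 52% of the stretch of the path in which the bonds change. The climb to it comes out as a barrier in electronic energy above the minimum at the reactant end of the path at B3LYP-D3(BJ)/def2-SVP in the gas phase that comes to 65.3 kcal/mol. A single-point energy on the same geometries gives a barrier in electronic energy above the minimum at the reactant end of the path at ωB97M-V/def2-TZVP//B3LYP-D3(BJ)/def2-SVP in the gas phase that comes to 73.3 kcal/mol.

Now the sequence of events. For the hydrogen, along the path N3-H3 and N2-H3 change together. For the two bonds at C1, along the path C7-C1 changes before C1-C4. Set against the hydrogen transfer, along the path C1-C4 lags behind N2-H3.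

What remains is the product end, where the distance to watch is the one that closes the three-membered ring, next to the separation of C1 from the departing imine: at 98% of the stretch of the path in which the bonds change the electronic energy at B3LYP-D3(BJ)/def2-SVP in the gas phase is 43.6 kcal/mol above the minimum at the reactant end of the path, with C1-C4 at 1.79 Å (bond order 0.80), N2-H3 at 1.02 Å (0.84), C7-C1 at 2.99 Å (0.01), N3-H3 at 1.92 Å (0.08).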